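In the reaction `COC(=O)[C:6]1=[C:8](C(OC)OC)[C@@H:1]2O[C@H:2]1[CH:4]=[CH:7]2>>COC(=O)[c:6]1[c:8](C(OC)OC)[cH:1]o[cH:2]1.[CH:7]#[CH:4]`, the ester group sits on C6 and the dimethoxymethyl group on C8, the two ends of the substituted carbon-carbon double bond. Each of these carbons is joined to a bridgehead: C6 to C2 and C8 to C1. Both bridgeheads bear one hydrogen and share the oxygen bridge. The other double bond, C4-C7, carries hydrogen only, with C4 attached to C2 and C7 attached to C1. Three links therefore run between the bridgeheads: the oxygen atom, the two substituted carbons and the two unsubstituted ones. Counted as drawn, the oxygen link closes two five-membered rings, one with each carbon link, and the two carbon links close a six-membered ring.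

Setting the two sides of the arrow against each other shows what has to happen. The product side holds `COC(=O)[c:6]1[cH:2]o[cH:1][c:8]1C(OC)OC` and `[CH:7]#[CH:4]`. The oxygen atom stays bonded to C1 and C2 and becomes the ring oxygen of a five-membered furan, and the unsubstituted two-carbon link leaves as acetylene. Two bonds break, C1-C7 and C2-C4, and no bond forms between atoms that were not already joined. The remaining changes lie in bonds already present: C4-C7 rises to a triple bond, C1-C8 and C6-C2 each rise to a double bond in the furan, and C8-C6 drops to a single bond. The ester group remains on C6 and the dimethoxymethyl group on C8, and these two carbons are neighbours in the furan. C1 and C2 keep their hydrogens and become the ring carbons bonded to oxygen. The question for this step is how high its barrier stands.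

Energies are electronic, at B3LYP-D3(BJ)/def2-SVP; the barrier is counted from the minimum at the reactant end of the path; each number in a solvent rests on single points at the gas-phase geometries and is set against the gas phase; 0.5 kcal/mol or less counts as about the same. For this fragmentation the calculation finds a barrier of 37.5 kcal/mol in the gas phase. With the conductor-like model, acetonitrile raises the barrier by 0.1 kcal/mol; toluene leaves it unchanged to the tenth of a kcal/mol: both count as about the same as in the gas phase. With SMD, acetonitrile raises the barrier by 1.3 kcal/mol; toluene raises it by 1.5 kcal/mol. The two continuum models part most for toluene: SMD gives a barrier 1.5 kcal/mol higher than the conductor-like model. Charges are IAO charges. As drawn, the labelled atoms are the bridgeheads C1 and C2, the substituted carbons C6 and C8 and the unsubstituted carbons C4 and C7; at them C1-C7 and C2-C4 break, while C1-C8, C6-C2, C4-C7 and C8-C6 change their bond order. Signs aside, the labelled atoms bear 0.12 e more charge at the transition state than at the reactant end of the path. Take 100 steps computed alike whose labelled atoms bear over 0.10 e more charge, signs aside, at the transition state: acetonitrile in the conductor-like model lowers the barrier in 64 of them, leaves it about the same in 20 and raises it in 16; this step is among the 20 with about the same barrier; in SMD acetonitrile raises this step's barrier.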